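Start with what sits on the reacting atoms in `[CH:6]#[N+:2][CH2-:8].COC[CH:4]=[CH2:5]>>COC[C@H:4]1[CH:6]=[N:2][CH2:8][CH2:5]1`. As drawn, from left to right, this step is a 1,3-dipolar cycloaddition of a nitrile ylide to an alkene. The ylide `[CH:6]#[N+:2][CH2-:8]` carries no substituent at all. It is a chain of three atoms: C6 bears one hydrogen and a triple bond to N2, N2 has the formal positive charge, and C8 bears two hydrogens and the formal negative charge. Hydrogen is all that stands on either carbon end. The alkene `COC[CH:4]=[CH2:5]` has its double bond between C4 and C5. C5 is a plain methylene end with two hydrogens. C4 bears one hydrogen and a methoxymethyl group, so the ether oxygen stands one carbon away from C4, with a methyl group on its far side. No bond of that arm appears among the changes, and the arm comes through intact.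

Two bonds form in this step. C6-C4 forms between the ylide carbon with one hydrogen and the alkene carbon with the arm. C8-C5 forms between the two methylene ends. C4-C5 drops to a single bond. Nothing leaves: the product contains every atom of both molecules.

The product `COC[C@H:4]1[CH:6]=[N:2][CH2:8][CH2:5]1` is a five-membered ring with one nitrogen and four carbons, and it has no formal charges. C6 bears its hydrogen, a double bond to N2 and the new bond to C4. C8 and C5 are neighbouring ring methylenes. C4 bears a hydrogen, the methoxymethyl group, C5 and C6, four different groups, and it is drawn with one defined configuration. Counted from the separated molecules; in this class two molecules meet at the saddle point; all at B3LYP-D3(BJ)/def2-SVP in the gas phase, the geometries and harmonic frequencies too. Added here is the change in zero-point energy, the energy that a molecule's vibrations keep even at absolute zero. A correction of +1.8 kcal/mol leads from 4.3 kcal/mol in electronic energy to 6.1 kcal/mol with zero-point energy. 104 reactions counted for the class: a median correction of +1.4 kcal/mol, four in five between +1.0 kcal/mol and +1.6 kcal/mol. What to try on a further reaction of the class: add 1.4 kcal/mol, allow a margin of 0.4 kcal/mol; at least four cases in five stayed inside that. Here: 5.7 kcal/mol by the sum, 6.1 kcal/mol by the calculation: 0.4 kcal/mol apart, inside the margin.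

How often such an estimate holds was counted on some computed cases of the class; for further cases it may hold less often.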